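`[NH:3]=[CH2:2].C[C:7]1=C[C:8]1(O)[OH:6]`

Notes to self on this step. The ring in which the bonds change has six atoms: H6, N3, C2, C7, C8 and O6. The partners are the imine `[NH:3]=[CH2:2]` and the cyclopropene diol `C[C:7]1=C[C:8]1(O)[OH:6]`, and there is one product, `C/[C:7](=C/[C:8](O)=[O:6])[CH2:2][NH2:3]`.

Reading off the drawings: C7 is the ring carbon that bears the methyl group, and C8 is the ring carbon that bears the two hydroxyl groups, one of them O6 with H6 on it. Two bonds form: C2-C7 forms between the methylene carbon of the imine and the ring, and N3-H6 forms at the imine nitrogen. Two bonds break: C8-C7 breaks, so the three-membered ring is open in the product, and O6-H6 breaks. Beside these, C8-O6 rises to a double bond, which gives the acid group, and C2-N3 drops to a single bond, which gives the amine.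

Questions to keep open. How long are the four forming and breaking bonds at the saddle point? Of the two bonds at C7, which has come further? Which side does the saddle point look like?

The energies are electronic energies at B3LYP-D3/TZVP in the gas phase, each side as the set optimised it, each molecule on its own: the energies and the saddle point come from the RGD1 data set, which assigned the saddle point to this reaction with a trained classifier and reports no path followed from it at a DFT level. Ours are the bond orders (Wiberg, IAO basis) and the IAO charges, at B3LYP-D3(BJ)/def2-SVP on the set's geometries.

The optimised saddle point has lengths of 2.52 Å for C2-C7 and 1.43 Å for N3-H6 and 1.91 Å for C8-C7 and 1.10 Å for O6-H6 at the transition state. For the two bonds at C7: C8-C7 has made 51% of its change in bond order, and C2-C7 has made 21% of its change in bond order. In short, C8-C7 is further along than C2-C7 at the transition state. For the hydrogen between O6 and N3, the bond order of O6-H6 at the transition state, 0.55, is larger than that of C8-C7, 0.48, and the bond order of N3-H6 at the transition state, 0.32, is larger than that of C2-C7, 0.21. Over the whole set, on average the four forming and breaking bonds stand at 36% of their change in bond order at the transition state, and the transition state is early.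

Now the energies. How high is the climb? The calculation gives a 16.6 kcal/mol barrier above the separate reactants. Comparing the two sides, the computed result is a -80.9 kcal/mol reaction energy. The way back has a reverse barrier of 97.5 kcal/mol above the product.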